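What sits on the reacting atoms? The reaction as drawn is `C[C:7]#[N+:2][CH2-:5].COC[C:6]1=[CH:3]CCC1>>COC[C@:6]12CCC[C@H:3]1[CH2:5][N:2]=[C:7]2C`. C6 carries the methoxymethyl group and lies in a five-membered ring, and its double-bond partner C3 carries one hydrogen in that same ring. On the other molecule, C7 carries a methyl group and is triply bonded to N2, which bears the formal positive charge. C5 is the methylene end, with the formal negative charge. The step drawn here, read from left to right, is a 1,3-dipolar cycloaddition of a nitrile ylide to an alkene. C7-C6 and C5-C3 form, and the drawing shows no bond breaking.

What should such a pair cost? The forecaster reasoned that this dipole would be highly reactive toward an ordinary alkene. It expected the methoxymethyl group to do little for a nucleophilic dipole. The forecaster thought that building a quaternary carbon at C6 would put the barrier somewhat above the lowest values for this dipole. For the balance of the step, the forecaster reasoned that two pi bonds would be traded for two sigma bonds. It expected the loss of the dipole's charge separation to help as well. The forecaster judged that these gains would outweigh the cost of the fused, quaternary product.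

Before any barrier means something, its terms must be fixed. The setting, unless another is named: electronic energy, ωB97M-V/def2-TZVP//B3LYP-D3(BJ)/def2-SVP, the gas phase, with a barrier measured from the separated molecules. How high is the saddle point? The calculation places it at a barrier of 6.7 kcal/mol at ωB97M-V/def2-TZVP//B3LYP-D3(BJ)/def2-SVP in the gas phase, in electronic energy, above the separated molecules. The blind forecast of 11.0 kcal/mol for the barrier in electronic energy above the separated molecules at ωB97M-V/def2-TZVP//B3LYP-D3(BJ)/def2-SVP in the gas phase lies 4.3 kcal/mol over the calculated value.

Is that bare figure enough? Zero-point motion brings a barrier of 7.8 kcal/mol at ωB97M-V/def2-TZVP//B3LYP-D3(BJ)/def2-SVP in the gas phase, in electronic energy with zero-point energy, above the separated molecules. The enthalpy of activation is the difference in heat content between the transition state and the starting molecules at constant pressure. For this step it comes to a barrier of 7.3 kcal/mol at ωB97M-V/def2-TZVP//B3LYP-D3(BJ)/def2-SVP in the gas phase, in enthalpy, above the separated molecules. What does free energy say? The calculation arrives at a barrier of 20.4 kcal/mol at ωB97M-V/def2-TZVP//B3LYP-D3(BJ)/def2-SVP in the gas phase, in free energy (harmonic, 1 atm), above the separated molecules. Does the handling of the low modes matter? That treatment yields a barrier of 20.9 kcal/mol at ωB97M-V/def2-TZVP//B3LYP-D3(BJ)/def2-SVP in the gas phase, in free energy (low modes after Grimme, 1 atm), above the separated molecules. And the standard state? The two remaining variants are a barrier of 18.5 kcal/mol at ωB97M-V/def2-TZVP//B3LYP-D3(BJ)/def2-SVP in the gas phase, in free energy (harmonic, 1 M), above the separated molecules and a barrier of 19.0 kcal/mol at ωB97M-V/def2-TZVP//B3LYP-D3(BJ)/def2-SVP in the gas phase, in free energy (low modes after Grimme, 1 M), above the separated molecules.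

From where should the count begin? The partners also form a complex, and the path starts there with a barrier of 11.3 kcal/mol at ωB97M-V/def2-TZVP//B3LYP-D3(BJ)/def2-SVP in the gas phase, in electronic energy, above the complex of the two partners. The same complex, in free energy, gives a barrier of 14.4 kcal/mol at ωB97M-V/def2-TZVP//B3LYP-D3(BJ)/def2-SVP in the gas phase, in free energy (harmonic, 1 atm), above the complex of the two partners. Counted from the complex of the two partners the barrier in electronic energy at B3LYP-D3(BJ)/def2-SVP in the gas phase is 5.7 kcal/mol higher than counted from the separated molecules. The depth of the complex is no sharp number here: in a double-zeta basis close partners borrow each other's basis functions, and that lowers both the complex and the transition state by a few kcal/mol against the separated molecules.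

Where does the step lead? The path ends with a reaction energy of -71.8 kcal/mol at ωB97M-V/def2-TZVP//B3LYP-D3(BJ)/def2-SVP in the gas phase, in electronic energy, between the minima at the two ends of the path. The geometry level shows a reaction energy of -64.3 kcal/mol at B3LYP-D3(BJ)/def2-SVP in the gas phase, in electronic energy, between the minima at the two ends of the path. The separated species show a reaction energy of -78.8 kcal/mol at ωB97M-V/def2-TZVP//B3LYP-D3(BJ)/def2-SVP in the gas phase, in electronic energy, between the separate, relaxed molecules of the two sides. The blind forecast of -55.0 kcal/mol for the reaction energy in electronic energy between the separate, relaxed molecules of the two sides at ωB97M-V/def2-TZVP//B3LYP-D3(BJ)/def2-SVP in the gas phase lies 23.8 kcal/mol over the calculated value.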